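Which bonds have to be made and broken in `CCO[C:7](=O)[O:5]/[CH:2]=[CH:1]\[CH:6]=[N:8]\C>>CCO[C:7](=O)[N:8](C)/[CH:6]=[CH:1]\[CH:2]=[O:5]`? N8-C7 forms and O5-C7 breaks. As drawn, from left to right, this step is a 1,5-shift of an acyl group from oxygen to nitrogen.

Now take the reactant, `CCO[C:7](=O)[O:5]/[CH:2]=[CH:1]\[CH:6]=[N:8]\C`. Read it from the left and you meet an ethoxy group on C7, and C7 also carries a doubly bonded oxygen. C7 is the carbon of a carbonate: it has three oxygens around it, namely the ethoxy oxygen, the carbonyl oxygen and O5. What is O5 attached to on its other side? To C2, a carbon with one hydrogen, and C2 is doubly bonded to C1. C1 also has one hydrogen, and a single bond takes you on to C6. C6 has one hydrogen too and is doubly bonded to N8, so this end of the molecule is an imine. N8 bears a methyl group. The chain that links O5 to N8 has five atoms: O5, C2, C1, C6 and N8.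

Now the product, `CCO[C:7](=O)[N:8](C)/[CH:6]=[CH:1]\[CH:2]=[O:5]`. Where has C7 gone? It sits on N8, still bearing its ethoxy group and its doubly bonded oxygen, so C7 is now the carbon of a carbamate. N8 holds three carbons: the methyl carbon, C7 and C6. At the other end of the chain, O5 is left with C2 alone, and C2, still with its hydrogen, is the carbon of an aldehyde.

What happens to the bonds in between? The double bonds of the chain trade places. C2-O5 rises to a double bond. C1-C2 drops to a single bond. C6-C1 rises to a double bond. N8-C6 drops to a single bond. The chain itself stays intact, the methyl group stays on N8, and the ethoxy group stays on C7. C7 swaps O5 for N8 as its partner.

How far a bond has come means the share that it has made of its change in Wiberg bond order between the path's two ends; energies are electronic, at B3LYP-D3(BJ)/def2-SVP, in the gas phase, counted from the minimum at the reactant end of the path. This step's barrier is 9.3 kcal/mol and its reaction energy -13.1 kcal/mol. At the saddle point N8-C7 measures 1.86 Å (bond order 0.42) and O5-C7 measures 1.47 Å (bond order 0.77). At the saddle point the two forming and breaking bonds have come 30% of their way on the mean; its class, 35 steps computed alike, has a median of 37%, with eight of ten from 31% to 41%: this step lies at the lower edge of that span, within a point of its end. Cut in two at their median reaction energy, -6.4 kcal/mol, these steps part so: the more downhill half has its saddle points at a median of 35%, the other half at 37%: in this class the bonds have come less far at the saddle points of the more downhill steps; this step is of the more downhill half. Taken class by class, 167 classes computed alike: the classes' saddle points lie at a median of 26% in the third with the most downhill median reaction energies (-107.9 kcal/mol to -35.0 kcal/mol), 39% in the middle third, 51% in the third at the uphill end (-7.8 kcal/mol to +38.4 kcal/mol); this step's class, at -6.4 kcal/mol, belongs to the last third; for related steps textbooks know this direction, the more downhill the earlier the saddle point, as the Hammond postulate. Within 6 points of the median of this step's class: there lie eight of ten or more of its steps, and so much a next step of the class has to allow for; less far the more downhill that next step is.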